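`O=c1o[cH:6][cH:1][cH:5][cH:4]1.N#Cc1ccc([CH:2]=[CH2:3])cc1>>N#Cc1ccc([C@@H:2]2[C@@H:6]3OC(=O)[C@@H:4]([CH:5]=[CH:1]3)[CH2:3]2)cc1`

`O=c1o[cH:6][cH:1][cH:5][cH:4]1.C1CC1[CH:2]=[CH2:3]>>O=C1O[C@H:6]2[CH:1]=[CH:5][C@@H:4]1[CH2:3][C@H:2]2C1CC1`

Read from left to right, both reactions drawn here are of one class: each is a Diels-Alder reaction of a 2-pyrone with an alkene.

Same in both reactions: the pyrone, and the way it gets bonded. Note to self: the pyrone is a six-membered ring with one ring oxygen and a carbonyl carbon beside that oxygen, so it is a cyclic ester. Going around from the ring oxygen, the atoms are C6, C1, C5, C4, then the carbonyl carbon. Its partner, in the 4-cyanophenyl member and in the cyclopropyl member alike, is an alkene with one substituent. The double bond lies between C2 and C3; C3 is the methylene end and C2 carries the group.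

Two bonds form, C4-C3 and C6-C2, and no bond breaks as drawn. C3-C2 drops to a single bond. C4-C5 and C1-C6 drop to single bonds, and C5-C1 rises to a double bond.

The one change is the group on C2, an atom that gains a bond. In the 4-cyanophenyl member this group is a benzene ring joined to C2 through one ring carbon, with a cyano group on the ring carbon opposite that one. In the cyclopropyl member it is a three-membered carbon ring joined to C2 through one of its carbons.

Each product is a bridged bicycle with C4 and C6 as bridgeheads. Three two-atom bridges link them: C5-C1 with its double bond, C3-C2 bearing the group, and the carbonyl carbon with the ester oxygen.

Every barrier below is computed at B3LYP-D3(BJ)/def2-SVP in the gas phase; both kinds of energy are computed on one set of geometries, optimised at B3LYP-D3(BJ)/def2-SVP, with the harmonic frequencies from there; either member's barrier starts from the separated molecules; two barriers that lie 1.0 kcal/mol or less apart count as too close to call; a free energy here means 298.15 K and an ideal gas at 1 atm for every molecule; at the saddle point the two molecules move as one: of two molecules' translation and rotation only one molecule's is left, and the free energy counts that loss where the electronic energy does not.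

In electronic energy one finds a barrier of 14.8 kcal/mol for the 4-cyanophenyl member and of 17.6 kcal/mol for the cyclopropyl member; the gap is 2.8 kcal/mol, and the lower barrier is the 4-cyanophenyl member's.

In free energy the barrier is 30.4 kcal/mol for the 4-cyanophenyl member and 32.3 kcal/mol for the cyclopropyl member; the 4-cyanophenyl member's is the lower by 1.9 kcal/mol.

Going from electronic energy to free energy, the barrier of the 4-cyanophenyl member moves by +15.6 kcal/mol, that of the cyclopropyl member by +14.7 kcal/mol; with its sign, as the cyclopropyl member's barrier less the 4-cyanophenyl member's, the gap reads +2.8 kcal/mol and then +1.9 kcal/mol: a move of 0.9 kcal/mol.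

Taking the counted pairs of the class together, 183 pairs of 132 reactions, a single barrier moves by a median of 15.0 kcal/mol, the gap of a pair by a median of 0.4 kcal/mol, signs left aside; eight of ten gaps stay within 0.7 kcal/mol; counted over the 132 pairs whose gap is called in electronic energy: the same order in free energy in 119, the other order in 1, too close to call in 12; this pair is one of those counted.

Should a further pair of this class come up, the estimate of the gap in free energy is the gap in electronic energy, to within 0.7 kcal/mol in eight cases of ten; the barriers themselves move at least twice as far: 15.0 kcal/mol in the median against 0.4 kcal/mol; how true the harmonic treatment is lies outside these numbers.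

For this pair the gap's move is 0.9 kcal/mol: beyond the 0.7 kcal/mol that covers eight cases of ten; the order of the two holds, with the 4-cyanophenyl member the lower in electronic energy as in free energy.

How often such an estimate holds was counted on some computed cases of the class; for further cases it may hold less often.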